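`CC(=O)c1ccc(/[C:8](=[CH:2]/[CH:6]=[CH2:4])[CH:3]=[CH2:9])cc1>>CC(=O)c1ccc([C:8]2=[CH:3][CH2:9][CH2:4][CH:6]=[CH:2]2)cc1`

`CCC/[C:8](=[CH:2]/[CH:6]=[CH2:4])[CH:3]=[CH2:9]>>CCC[C:8]1=[CH:3][CH2:9][CH2:4][CH:6]=[CH:2]1`

The two reactions shown share their class: either one, taken from left to right as drawn, is a 6 pi electrocyclic ring closure.

One group separates the two reactions: C8 carries a 4-acetylphenyl group in the 4-acetylphenyl member and a propyl group in the propyl member. The 4-acetylphenyl group is a benzene ring bound to C8 through one ring carbon, with the acetyl group on the ring carbon opposite. The propyl group is a straight chain of three carbons bound through its end carbon.

Left-hand side, both members: an open chain of six carbons, running C4, C6, C2, C8, C3, C9, with three double bonds, C4-C6, C2-C8 and C3-C9. C4 and C9 are the chain ends, each a methylene. Right-hand side, both members: the same six carbons as a six-membered ring.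

The one new bond is C4-C9, which forms between the two chain ends and closes the ring. C4-C6 drops to a single bond. C2-C8 drops to a single bond. C3-C9 drops to a single bond. C6-C2 rises to a double bond. C8-C3 rises to a double bond. Every atom keeps its neighbours from the left-hand side, and nothing is cut off.

On each side the group sits directly on C8, an atom whose bonds change: C8 is one end of C2-C8 and of C8-C3. Measured along the ring on the right-hand side, C8 stands two bonds from C9 and three bonds from C4.

Both reaction energies are defined alike: the difference between the reactant and the product, each at its lowest located minimum, with the left-hand side subtracted; the same structures, those optimised in the gas phase, are used in both media; the four reaction energies are electronic energies, computed at B3LYP-D3(BJ)/def2-SVP; lower means more negative or less positive, and a lower member is named only where the two differ by more than 1.0 kcal/mol.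

The 4-acetylphenyl member's reaction energy in the gas phase amounts to -18.8 kcal/mol, the propyl member's to -18.0 kcal/mol; with a difference of 0.8 kcal/mol no lower member is named.

Taken in a conductor-like polarizable continuum model of acetonitrile, the reaction energy is -18.4 kcal/mol in the 4-acetylphenyl member's case and -17.1 kcal/mol in the propyl member's: a difference of 1.3 kcal/mol, and the 4-acetylphenyl member lies lower.

Subtracting the 4-acetylphenyl member's reaction energy from the propyl member's gives the energy of a formal exchange: the propyl member's reaction forwards, the 4-acetylphenyl member's backwards.

As the medium changes, the 4-acetylphenyl member's reaction energy shifts by +0.4 kcal/mol, the propyl member's by +0.9 kcal/mol; that takes the difference from +0.8 kcal/mol to +1.3 kcal/mol: a change of 0.5 kcal/mol.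

For 146 counted pairs from 97 reactions of the class, the median shift of a reaction energy is 0.4 kcal/mol in size, the median change of a difference 0.2 kcal/mol; eight in ten differences change by 0.6 kcal/mol or less; a lower member can be named in the gas phase in 101 pairs: in the conductor-like model of acetonitrile the same member is lower in 92, the other in none, and the call is too close in 9; this pair was itself counted for the class.

Given a further pair from this class, estimate the difference in the conductor-like model of acetonitrile by the one in the gas phase; eight times out of ten the two lie within 0.6 kcal/mol; of the 101 ranked pairs the ranking survives in 92; one reaction energy alone shifts by 0.4 kcal/mol in the median, at least double the 0.2 kcal/mol of a difference; agreement between the two settings is counted; the accuracy of the continuum model is a separate matter.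

For this pair the rule is off by 0.5 kcal/mol, a miss within the 0.6 kcal/mol that covers eight pairs in ten; in the gas phase no lower member can be named, while in the conductor-like model of acetonitrile the 4-acetylphenyl member lies lower.

How often such an estimate holds was counted on some computed cases of the class; for further cases it may hold less often.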